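A: Start at the reactant end of the path. The step as drawn is `c1ccc(C/[C:6](=[O+:2]/[O-:5])[CH2:7]c2ccccn2)nc1>>c1ccc(C/[C:6]([O:2][OH:5])=[CH:7]\c2ccccn2)nc1`.

B: Then read the left side for me.

A: C6 is double-bonded to O2, and O2 is bonded to O5. O2 bears the positive formal charge, O5 the negative one. C6 also carries two methylene groups, and each of these holds a pyridine ring, joined through the carbon next to its nitrogen. C7 is one of those methylene carbons, and H7 is one of its two hydrogens. The step drawn here, read from left to right, is a 1,4-shift of a hydrogen from the syn alkyl group of a carbonyl oxide to its end oxygen.

B: On the right side I read the former H7 on O5 and a double bond between C6 and C7, with the formal charges gone.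

A: Yes. H7-O5 forms and H7-C7 breaks. C7-C6 rises to a double bond, and C6-O2 drops to a single bond. The atom to watch is H7, bonded to C7 on the left side and to O5 on the right. The other methylene group and both rings stand alike on the two sides.

B: On what terms do we count energies and bonds?

A: Barriers are counted from the minimum at the reactant end of the path; unless something else is named they are given in electronic energy, in the gas phase, at B3LYP-D3(BJ)/def2-SVP. By bond order is meant the Wiberg bond order in the IAO basis.

B: What lengths and bond orders do H7-O5 and H7-C7 have on the climb?

A: 23% into the stretch of the path in which the bonds change, the electronic energy at B3LYP-D3(BJ)/def2-SVP in the gas phase stands at 10.6 kcal/mol above the minimum at the reactant end of the path; H7-O5 is 1.59 Å long (bond order 0.18), H7-C7 is 1.18 Å long (0.70).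

B: Where does the transition state lie?

A: The transition state comes at 35% of the stretch of the path in which the bonds change.

B: How far have the bond changes come at that point?

A: Judged by how far the bond changes have come at the transition state, 43% on average (under 40% early, over 60% late), the transition state is central; the per cent of the stretch says where it lies on the way, which is another measure.

B: How high is that transition state?

A: The calculation gives a barrier of 14.2 kcal/mol in electronic energy above the minimum at the reactant end of the path at B3LYP-D3(BJ)/def2-SVP in the gas phase. Beside it stands a barrier of 14.5 kcal/mol in electronic energy above the minimum at the reactant end of the path at ωB97M-V/def2-TZVP//B3LYP-D3(BJ)/def2-SVP in the gas phase. Along the path the bonds change in one stage.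

B: Past the transition state, how do H7-O5 and H7-C7 stand?

A: 73% into the stretch of the path in which the bonds change, the electronic energy at B3LYP-D3(BJ)/def2-SVP in the gas phase stands at 3.8 kcal/mol below the minimum at the reactant end of the path; H7-O5 is 0.99 Å long (bond order 0.76), H7-C7 is 1.82 Å long (0.08). The point at 73% of that stretch is not the path's end: its energy stands 15.0 kcal/mol above the minimum at the product end of the path. The step as drawn comes with a reaction energy in electronic energy between the minima at the two ends of the path at B3LYP-D3(BJ)/def2-SVP in the gas phase that comes to -18.8 kcal/mol.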